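I start with the drawing: `CC[C:7](CC)=[N+:2](C)[BH-:1](C)C>>CC[CH:7](CC)[N:2](C)[B:1](C)C`. B1 carries two methyl groups and H1, and it has the formal minus charge. N2 carries one methyl group and has the formal plus charge. C7 carries two ethyl groups and is double-bonded to N2. So H1 has to travel from B1 to C7. As drawn, from left to right, this step is a hydride shift from boron to carbon in the Lewis adduct of a borane and an imine. The step starts from the Lewis adduct of the borane and the imine, and the B-N bond stays; the saddle point and the path are computed here for that adduct alone, in the gas phase.

I commit to the bond changes now. H1-C7 forms. B1-H1 breaks. C7-N2 drops to a single bond. Three questions stay open. How high is the saddle point? What happens to that height when I change the kind of energy? From which point do I count?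

I fix the convention now: unless something else is named, an energy here is an electronic energy at ωB97M-V/def2-TZVP on geometries from B3LYP-D3(BJ)/def2-SVP in the gas phase and a barrier is counted from the reactant at its lowest located minimum. The calculation gives a 25.7 kcal/mol barrier above the reactant at its lowest located minimum, in electronic energy at ωB97M-V/def2-TZVP//B3LYP-D3(BJ)/def2-SVP in the gas phase.

I take the kinds of energy one at a time. Zero-point energy is the next term, and the climb comes out as a 24.1 kcal/mol barrier above the reactant at its lowest located minimum, in electronic energy with zero-point energy at ωB97M-V/def2-TZVP//B3LYP-D3(BJ)/def2-SVP in the gas phase. As a shift, at B3LYP-D3(BJ)/def2-SVP in the gas phase, electronic energy with zero-point energy in place of electronic energy lowers the barrier, counted from the reactant at its lowest located minimum, by 1.6 kcal/mol. Enthalpy is next, with a 23.7 kcal/mol barrier above the reactant at its lowest located minimum, in enthalpy at ωB97M-V/def2-TZVP//B3LYP-D3(BJ)/def2-SVP in the gas phase. As a shift, at B3LYP-D3(BJ)/def2-SVP in the gas phase, enthalpy in place of electronic energy lowers the barrier, counted from the reactant at its lowest located minimum, by 2.0 kcal/mol.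

The next kind is the work that reaching the saddle point takes at fixed temperature and pressure, with heat and disorder both weighed in. The harmonic treatment has a 25.3 kcal/mol barrier above the reactant at its lowest located minimum, in free energy (harmonic, 1 atm) at ωB97M-V/def2-TZVP//B3LYP-D3(BJ)/def2-SVP in the gas phase. As a shift, at B3LYP-D3(BJ)/def2-SVP in the gas phase, free energy (harmonic, 1 atm) in place of electronic energy moves the barrier, counted from the reactant at its lowest located minimum, by 0.4 kcal/mol: the two values count as about the same. I turn to the low modes, and the climb stands at a 24.7 kcal/mol barrier above the reactant at its lowest located minimum, in free energy (low modes after Grimme, 1 atm) at ωB97M-V/def2-TZVP//B3LYP-D3(BJ)/def2-SVP in the gas phase.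

The standard state comes next. The harmonic treatment now has a 25.3 kcal/mol barrier above the reactant at its lowest located minimum, in free energy (harmonic, 1 M) at ωB97M-V/def2-TZVP//B3LYP-D3(BJ)/def2-SVP in the gas phase. As a shift, at B3LYP-D3(BJ)/def2-SVP in the gas phase, free energy (harmonic, 1 M) in place of electronic energy moves the barrier, counted from the reactant at its lowest located minimum, by 0.4 kcal/mol: the two values count as about the same. The low-mode treatment has a 24.7 kcal/mol barrier above the reactant at its lowest located minimum, in free energy (low modes after Grimme, 1 M) at ωB97M-V/def2-TZVP//B3LYP-D3(BJ)/def2-SVP in the gas phase.

Now the third question, the start of the count. A second starting point gives a 23.9 kcal/mol barrier above the minimum at the reactant end of the path, in electronic energy at ωB97M-V/def2-TZVP//B3LYP-D3(BJ)/def2-SVP in the gas phase.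

Last, I look at where the step leads. The path ends with a -29.0 kcal/mol reaction energy between the minima at the two ends of the path, in electronic energy at ωB97M-V/def2-TZVP//B3LYP-D3(BJ)/def2-SVP in the gas phase. The geometry level has a -28.7 kcal/mol reaction energy between the minima at the two ends of the path, in electronic energy at B3LYP-D3(BJ)/def2-SVP in the gas phase.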